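The forecaster thought first of what the open chain gives up on closing. The reactant `C/[CH:2]=[N:7]\[C:6](N)=[CH:4]/C` is a four-atom chain running C2, N7, C6, C4, with a double bond at each end of it, an amino group on C6 and a methyl group on each of C2 and C4. In the product `C[CH:2]1[N:7]2[C:6]1(N)[CH:4]2C` two three-membered rings share the edge between C6 and N7. To get there, C6-C2 forms and C4-N7 forms, while C6-C4 drops to a single bond and C2-N7 drops to a single bond. The reacting atoms form a ring of four atoms at the transition state.

The forecaster reasoned that both double bonds would be traded for single bonds in small rings, so that the product should lie well above the reactant in energy. It reasoned that the transition state would have to carry a large share of that cost, together with the loss of conjugation, while the new bonds were still long. On top of this, the forecaster assumed that the amino group on C6 would stabilise the open chain over the saturated product and that this would add to the barrier. The barrier was therefore expected to lie above that of an ordinary thermal ring closure.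

For the geometry, the forecaster argued that N7 could pyramidalise more readily than a carbon atom would. From this it inferred that the bond to nitrogen should be the shorter of the two new bonds at the saddle point, and that the carbon-carbon bond should be the longer. As to the place of the saddle point on the path, the forecaster reasoned that an energetically costly closure should have a transition state close to the bicyclic product, and it guessed a late one.

Now to the calculation, beginning with the geometry of the saddle point, which is characterised by a single imaginary frequency of 384i cm-1. The optimised structure has C6-C2 at 1.59 Å at the transition state, to be set beside C6-C2 at 1.48 Å at the product end of the path. On this carbon-carbon contact, the blind forecast of 2.15 Å for C6-C2 at the transition state was 0.56 Å too long. The other new bond appears with C4-N7 at 2.28 Å, and the same bond shows C4-N7 at 1.48 Å at the product end of the path. The blind forecast of 2.00 Å for C4-N7 at the transition state was 0.28 Å too short.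

The lengths can be supplemented by an electronic measure of how far each bond has come. A convention is needed here: by bond order is meant the Wiberg bond order in the IAO basis, by charge the IAO charge, at B3LYP-D3(BJ)/def2-SVP. On that measure C6-C2 has covered 77% of the way to its product bond order at the transition state, whereas C4-N7 has covered 42% of the way to its product bond order. The two bonds of the original chain that give up their double-bond character show a bond order of 1.30 for C6-C4 and a bond order of 1.21 for C2-N7. The charges at the two atoms of the carbon-nitrogen contact can be followed as well. C4 carries a charge of -0.27 e on C4 at the reactant end of the path and a charge of -0.02 e on C4 at the transition state. For N7 the corresponding values are a charge of -0.26 e on N7 at the reactant end of the path and a charge of -0.43 e on N7 at the transition state. As for the course of the whole path, the path has a single stage, and along the path C4-N7 lags behind C6-C2. The calculation also assigns a synchronicity of 0.71 at the transition state. Averaged over both contacts, the two forming bonds have made 59% of their change in bond order on average at the transition state. Regarding the place of the saddle point, the blind forecast that the transition state would be late does not hold: the saddle point is central.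

The energies remain, and they too need a convention: the level is ωB97M-V/def2-TZVP//B3LYP-D3(BJ)/def2-SVP in the gas phase and the energies are given in electronic energy, unless something else is named; a barrier is counted from the minimum at the reactant end of the path. The closure to the bicyclic product comes with a 26.4 kcal/mol reaction energy in electronic energy between the minima at the two ends of the path at ωB97M-V/def2-TZVP//B3LYP-D3(BJ)/def2-SVP in the gas phase. The climb to the saddle point is found as a barrier of 67.7 kcal/mol in electronic energy above the minimum at the reactant end of the path at ωB97M-V/def2-TZVP//B3LYP-D3(BJ)/def2-SVP in the gas phase. For this last quantity, the blind forecast of 66.0 kcal/mol for the barrier in electronic energy above the minimum at the reactant end of the path at ωB97M-V/def2-TZVP//B3LYP-D3(BJ)/def2-SVP in the gas phase was 1.7 kcal/mol too low, which counts as a hit.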